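Two bonds are made or broken in `C/[C:2](=[CH:9]/[CH-:10][N+:4](c1ccccc1Cl)=[CH2:3])[CH3:6]>>C[C:2](/[CH:9]=[CH:10]\[N:4](c1ccccc1Cl)[CH3:3])=[CH2:6]`: H6-C3 forms and H6-C6 breaks. As drawn, from left to right, this step is a [1,6] shift of hydrogen from a methyl group, cis to the dipole on the far carbon of the vinyl group, to the methylene end of a vinyl azomethine ylide, giving an N-methyl-1-aminodiene. The chain that carries the hydrogen can be read off the reactant: C6, a methyl carbon, is joined to C2, and from C2 the path runs through C9, C10 and N4 to C3, the methylene end, six atoms counted along the chain. The reactant as drawn has a formal positive charge on N4 and a formal negative charge on C10, and the product as drawn has neither. The other bonds of the chain change with the transfer: C6-C2 rises to a double bond, C9-C10 rises to a double bond, C2-C9 drops to a single bond and N4-C3 drops to a single bond. The chlorophenyl ring on N4 and the other methyl group on C2 are drawn alike on both sides.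

The saddle point of this transfer and the minima on both sides were optimised at B3LYP-D3(BJ)/def2-SVP in gas phase; M06-2X/6-31G(d) and ωB97X-D/def2-TZVP enter as single points on those geometries. How high is the barrier at the level of the geometry? What do the two single-point levels give for the same saddle point, and how far apart do the values lie? Unless the sentence names something else, read every energy as electronic energy at B3LYP-D3(BJ)/def2-SVP in the gas phase and every barrier as measured from the reactant at its lowest located minimum. The hydrogen transfer faces a 5.1 kcal/mol barrier at B3LYP-D3(BJ)/def2-SVP in the gas phase, in electronic energy, above the reactant at its lowest located minimum. Single points on the saddle point and the minima then give a 5.2 kcal/mol barrier at M06-2X/6-31G(d)//B3LYP-D3(BJ)/def2-SVP in the gas phase, in electronic energy, above the reactant at its lowest located minimum. The remaining level gives a 7.0 kcal/mol barrier at ωB97X-D/def2-TZVP//B3LYP-D3(BJ)/def2-SVP in the gas phase, in electronic energy, above the reactant at its lowest located minimum.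

The two ends of the path can be set against each other in the same way. What separates the reactant, drawn with its two formal charges, from the uncharged product? The transfer comes with a reaction energy of -24.2 kcal/mol at B3LYP-D3(BJ)/def2-SVP in the gas phase, in electronic energy, between the reactant and the product, each at its lowest located minimum. The first of the single-point levels returns a reaction energy of -29.2 kcal/mol at M06-2X/6-31G(d)//B3LYP-D3(BJ)/def2-SVP in the gas phase, in electronic energy, between the reactant and the product, each at its lowest located minimum. The second returns a reaction energy of -26.9 kcal/mol at ωB97X-D/def2-TZVP//B3LYP-D3(BJ)/def2-SVP in the gas phase, in electronic energy, between the reactant and the product, each at its lowest located minimum.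

What remains is the distance of each single-point barrier from the barrier at the level of the geometry, in the same sequence of levels. In electronic energy in the gas phase, the change from B3LYP-D3(BJ)/def2-SVP to M06-2X/6-31G(d)//B3LYP-D3(BJ)/def2-SVP moves the barrier, counted from the reactant at its lowest located minimum, by 0.1 kcal/mol: the two values count as about the same. Turning to the remaining level, in electronic energy in the gas phase, the change from B3LYP-D3(BJ)/def2-SVP to ωB97X-D/def2-TZVP//B3LYP-D3(BJ)/def2-SVP raises the barrier, counted from the reactant at its lowest located minimum, by 1.9 kcal/mol.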